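Student: People quote "the barrier" of a step as if it were one number, so which number is it for this one?

Tutor: Look at what sits around the reacting atoms in `C[N@@+:4](c1ccccc1Cl)([CH2:8][C:6]#[CH:9])[O-:7]>>C[N:4](c1ccccc1Cl)[O:7][CH:9]=[C:6]=[CH2:8]`. On the left, N4 carries a positive formal charge and four groups: a methyl group, a chlorophenyl ring with its chlorine next to the point of attachment, the oxygen O7 with a negative formal charge, and the methylene carbon C8. From C8 the chain runs on to C6 and to the terminal carbon C9, which share a triple bond. On the right, N4 and O7 are both neutral and still joined to each other, and O7 now sits on C9. The chain has become an allene. C9-O7 forms and C8-N4 breaks in the same step. C6-C8 rises to a double bond, and the triple bond C9-C6 becomes a double bond.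

The step drawn here, read from left to right, is a [2,3] shift of propargylamine N-oxides to O-allenyl hydroxylamines.

How high does the saddle point stand above the reactant? What happens to that number when the kind of energy changes, and when the level changes on the same geometries? Where does the step end? The drawings stop short of these answers, so we turn to the calculation.

For the answers, energies are given in electronic energy at ωB97M-V/def2-TZVP//B3LYP-D3(BJ)/def2-SVP in the gas phase and a barrier is counted from the reactant at its lowest located minimum, unless something else is named. Electronic energy comes first, and the step has a 21.8 kcal/mol barrier above the reactant at its lowest located minimum, in electronic energy at ωB97M-V/def2-TZVP//B3LYP-D3(BJ)/def2-SVP in the gas phase.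

Zero-point energy is the next term, and the step now shows a 20.2 kcal/mol barrier above the reactant at its lowest located minimum, in electronic energy with zero-point energy at ωB97M-V/def2-TZVP//B3LYP-D3(BJ)/def2-SVP in the gas phase.

The enthalpy of activation is the difference in enthalpy between the transition state and the reactant. For this step the calculation arrives at a 20.2 kcal/mol barrier above the reactant at its lowest located minimum, in enthalpy at ωB97M-V/def2-TZVP//B3LYP-D3(BJ)/def2-SVP in the gas phase.

Free energy is next, with a 20.3 kcal/mol barrier above the reactant at its lowest located minimum, in free energy (harmonic, 1 atm) at ωB97M-V/def2-TZVP//B3LYP-D3(BJ)/def2-SVP in the gas phase.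

The treatment of low modes comes after that, and here the step has a 20.1 kcal/mol barrier above the reactant at its lowest located minimum, in free energy (low modes after Grimme, 1 atm) at ωB97M-V/def2-TZVP//B3LYP-D3(BJ)/def2-SVP in the gas phase.

The standard state is the last choice of this kind, with a 20.3 kcal/mol barrier above the reactant at its lowest located minimum, in free energy (harmonic, 1 M) at ωB97M-V/def2-TZVP//B3LYP-D3(BJ)/def2-SVP in the gas phase and a 20.1 kcal/mol barrier above the reactant at its lowest located minimum, in free energy (low modes after Grimme, 1 M) at ωB97M-V/def2-TZVP//B3LYP-D3(BJ)/def2-SVP in the gas phase.

Now keep the structures and change the level. On the geometries optimised at B3LYP-D3(BJ)/def2-SVP, the saddle point's and those of the minima on both sides, the barrier in electronic energy above the reactant at its lowest located minimum in the gas phase comes to 12.0 kcal/mol at B3LYP-D3(BJ)/def2-SVP, 12.5 kcal/mol at B3LYP-D3(BJ)/6-31G(d), 22.6 kcal/mol at M06-2X/def2-TZVP, 14.8 kcal/mol at PBE0-D3(BJ)/def2-SVP and 21.8 kcal/mol at ωB97M-V/def2-TZVP.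

Set against the level of the geometries, going from B3LYP-D3(BJ)/def2-SVP to B3LYP-D3(BJ)/6-31G(d)//B3LYP-D3(BJ)/def2-SVP, in electronic energy in the gas phase, moves the barrier, counted from the reactant at its lowest located minimum, by 0.5 kcal/mol: the two values count as about the same.

Next, going from B3LYP-D3(BJ)/def2-SVP to M06-2X/def2-TZVP//B3LYP-D3(BJ)/def2-SVP, in electronic energy in the gas phase, raises the barrier, counted from the reactant at its lowest located minimum, by 10.6 kcal/mol.

Then, going from B3LYP-D3(BJ)/def2-SVP to PBE0-D3(BJ)/def2-SVP//B3LYP-D3(BJ)/def2-SVP, in electronic energy in the gas phase, raises the barrier, counted from the reactant at its lowest located minimum, by 2.8 kcal/mol.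

That leaves the end of the step. The path ends with a -22.4 kcal/mol reaction energy between the minima at the two ends of the path, in electronic energy at ωB97M-V/def2-TZVP//B3LYP-D3(BJ)/def2-SVP in the gas phase. It also has a -27.6 kcal/mol reaction energy between the minima at the two ends of the path, in electronic energy at B3LYP-D3(BJ)/def2-SVP in the gas phase.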